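Two groups stand next to the atoms that react. In `CO[C:4]([CH:7]=[CH2:5])=[CH2:1]`, a methoxy group sits on C4, an inner carbon of a four-carbon chain. C4 is doubly bonded to the methylene end C1 and singly bonded to C7, the other inner carbon, which carries one hydrogen and is doubly bonded to the second methylene end, C5. The two ends, C1 and C5, bear hydrogens alone. In `C[N:3]=[O:9]`, which is nitrosomethane, a methyl group sits on N3, and N3 is doubly bonded to O9, which carries no other group. What these drawings give is connectivity alone: they say which atoms are joined and which groups stand where.

The reaction as a whole is `CO[C:4]([CH:7]=[CH2:5])=[CH2:1].C[N:3]=[O:9]>>CO[C:4]1=[CH:7][CH2:5][N:3](C)[O:9][CH2:1]1`. Two bonds form: C5-N3 forms, joining one methylene end to the nitrogen, and C1-O9 forms, joining the other methylene end to the oxygen. No bond breaks. Within the chain, C4-C1 drops to a single bond, C5-C7 drops to a single bond, and C7-C4 rises to a double bond. N3-O9 drops to a single bond. At the transition state the reacting atoms form a ring of six atoms, and the approach taken is exo.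

The product, `CO[C:4]1=[CH:7][CH2:5][N:3](C)[O:9][CH2:1]1`, is a six-membered ring that holds one oxygen and one nitrogen, bonded to each other. Going round it, the ring atoms run O9, N3, C5, C7, C4, C1. The methoxy group stays on C4, which is now a ring carbon doubly bonded to C7. The methyl group stays on N3, now a ring nitrogen bonded to C5 and O9. C1 and C5 are ring methylene groups, and C7 still carries its one hydrogen.

54 reactions that we have computed ourselves make up a card of this reaction's class: each, as drawn, a hetero-Diels-Alder reaction of a diene with a heterodienophile, each with a path that joins its two ends; all of them are computed here along the path that takes the exo approach, form pairings other than those of a cyclopentadiene, a furan, butadiene or a 1-substituted open-chain diene with an aliphatic aldehyde, and have 7 to 10 non-hydrogen atoms in all. At ωB97M-V/def2-TZVP//B3LYP-D3(BJ)/def2-SVP in the gas phase, all energies are electronic; a barrier counts from the separated molecules. Eight of ten barriers of the card lie between 19.9 kcal/mol and 29.4 kcal/mol; the median is 22.3 kcal/mol. The card's test on itself: each member is left out in turn and given the median of the others; the mean absolute error is 2.8 kcal/mol, and 52% of the estimates lie within two kcal/mol. For this reaction the estimate, the median of the other members, is 22.3 kcal/mol. Calculated, the barrier is 24.3 kcal/mol. That lies inside the span of the card's middle eight tenths. The estimate missed by 2.0 kcal/mol, too low; that is smaller than the card's mean error of 2.8 kcal/mol. At the saddle point, for C5-N3 the card's middle eight tenths run from 1.74 Å to 2.08 Å, the card's estimate is 1.95 Å, the calculated length 1.88 Å; for C1-O9 the card's middle eight tenths run from 2.00 Å to 2.30 Å, the card's estimate is 2.19 Å, the calculated length 2.33 Å. The saddle point is early, judged by how far the bond changes have come.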